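How far apart do two calculations place the barrier of this step, and what do I allow for on the next one like it? Start with the drawing, `C=[C:9]=[CH:7][C:5](=O)[O:2]C>>C=[C:9]1[C:5](=O)[CH:7]1[O:2]C`: C5 is the carbonyl carbon of a methyl ester and carries the methoxy oxygen O2, C7 next to it bears one hydrogen, and C9 is the central carbon of an allene, with a methylene end on its other double bond. Sorted by what happens to the bonds, this step stands with steps that start from one molecule, from a public data set, recomputed alike, in which likewise a carbon-carbon bond forms, a carbon-oxygen bond forms, a carbon-oxygen bond breaks and a carbon-carbon double bond becomes a single bond. For the class it counts which bonds change and which of them share an atom, nothing else in the molecule; no member has more than 10 non-hydrogen atoms. The reactant is a single open-chain molecule, with the ester group standing on the allene at C7. In the step, C5-O2 breaks and C7-O2 forms, a shift of the methoxy group from the carbonyl carbon to its neighbour. C5-C9 forms, joining the carbonyl carbon to the central allene carbon, and C7-C9 drops to a single bond. The product, `C=[C:9]1[C:5](=O)[CH:7]1[O:2]C`, is a ketone with a new three-membered carbon ring made of C5, C7 and C9: C5 is the ring carbonyl carbon, C7 bears the hydrogen and the methoxy group, and C9 bears the exocyclic methylene. Barriers from the minimum at the reactant end of the path, in electronic energy, in the gas phase, on geometries optimised at B3LYP-D3(BJ)/def2-SVP. 92.3 kcal/mol at M06-2X/def2-TZVP, 90.2 kcal/mol at ωB97M-V/def2-TZVP: this step's barrier moves by -2.1 kcal/mol between the two. Of its class 125 steps are computed alike: for them that move has a median of -2.7 kcal/mol, and eight of ten lie between -3.8 kcal/mol and -1.8 kcal/mol: this step lies inside that span. The rule to carry over to a next step of this class computed alike: barrier at M06-2X/def2-TZVP plus the class's median gives the barrier at ωB97M-V/def2-TZVP, within 1.1 kcal/mol for eight of ten or more of the steps counted. With nothing added this step's barriers at M06-2X/def2-TZVP and at ωB97M-V/def2-TZVP lie 2.1 kcal/mol apart; with the median added the sum reads 89.6 kcal/mol and misses by 0.6 kcal/mol: within the allowance. The 125 steps counted include this step.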